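At the reactant end of the path, before any bond has started to change, all the atoms of the step are held in one molecule, and the reaction as drawn is `N#Cc1ccc(-c2cc[c:4](-[c:6]3[n:3][o:5][c:7](=O)[o:8]3)cn2)cc1>>N#Cc1ccc(-c2cc[c:4]([N:3]=[C:6]=[O:8])cn2)cc1.O=[C:7]=[O:5]`. The step drawn here, read from left to right, is a loss of carbon dioxide from a dioxazolone to an isocyanate (the Lossen type).

The reactant, `N#Cc1ccc(-c2cc[c:4](-[c:6]3[n:3][o:5][c:7](=O)[o:8]3)cn2)cc1`, is a chain of three rings. At one end stands a benzene ring with a cyano group. Para to that group, the benzene ring is joined to a pyridine ring, at the pyridine carbon next to the ring nitrogen. C4 is the pyridine carbon para to that linking carbon, and it stands meta to the ring nitrogen. Its two ring neighbours each carry a hydrogen, and one of them is bonded directly to the ring nitrogen. The third ring is the dioxazolone, a five-membered ring of C6, N3, O5, C7 and O8, attached to the pyridine by the C4-C6 bond. In this ring C6 is joined to N3 by a double bond and to O8 by a single bond, N3 is bonded to O5, and C7 stands between O5 and O8. C7 also carries a carbonyl oxygen outside the ring, an atom without a label. None of the five ring atoms bears a hydrogen. Of the labelled atoms, C4 alone stands outside the five-membered ring.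

Three bonds break and one forms. C4-C6 breaks, which parts C6 from the pyridine ring, and C4-N3 forms, a new bond that places the nitrogen on that ring. N3-O5 breaks and C7-O8 breaks, so the five-membered ring is opened in two places. C6-O8 rises to a double bond, and O5-C7 rises to a double bond. O5, C7 and the carbonyl oxygen leave as `O=C=O`. What remains is `N#Cc1ccc(-c2cc[c:4]([N:3]=[C:6]=[O:8])cn2)cc1`, in which C4 bears N3, N3 is doubly bonded to C6, and C6 is doubly bonded to O8. The cyano group, the benzene ring and the pyridine ring keep the same connections on both sides of the reaction.

At B3LYP-D3(BJ)/def2-SVP in the gas phase: electronic energies, counted from the minimum at the reactant end of the path; a bond's progress is the share made of its change in Wiberg bond order between the path's two ends. This step's barrier is 42.2 kcal/mol and its reaction energy -46.8 kcal/mol. The saddle point in numbers: C4-N3 2.15 Å (bond order 0.16), C4-C6 1.52 Å (bond order 0.85), N3-O5 1.92 Å (bond order 0.36) and C7-O8 2.15 Å (bond order 0.19). There the four forming and breaking bonds have come 45% of their way on the mean; in its class, 65 steps computed alike, the median is 45% and eight of ten lie between 44% and 46%: this step lies at that median. Cut in two at their median reaction energy, -46.0 kcal/mol, these steps stand so: the more downhill half has its saddle points at a median of 45%, the other half at 46%: within a point of each other: in this class the two halves do not part; this step is of the more downhill half. From class to class: of the 87 classes computed alike, the third whose median reaction energies are the most downhill (-107.9 kcal/mol to -31.5 kcal/mol) has its classes' saddle points at a median of 27%, the middle third 39%, the third at the uphill end (-9.5 kcal/mol to +39.7 kcal/mol) 51%; this step's class, at -46.0 kcal/mol, is of the first third; for related steps textbooks know this direction, the more downhill the earlier the saddle point, as the Hammond postulate. Eight of ten or more of the steps of this step's class keep within one point of its median; allow for as much on a next step of the class.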